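A: Begin with what the forecaster could see: the drawn reactant `CO[C:9](=[CH2:4])[O:2][CH2:8][C:6](c1ccco1)=[CH2:3]`, the drawn product `CO[C:9]([CH2:4][CH2:3][C:6](c1ccco1)=[CH2:8])=[O:2]`, the list of bonds that change, the method and the medium. It saw no energy, no distance and no bond order from any calculation.

B: And what do the drawings alone tell?

A: C9 carries a methoxy group, the methylene end C4 and the oxygen O2. O2 is bonded to C8, C8 to C6, and C6 carries the furyl ring and the methylene end C3. In the product C4-C3 is a new bond, O2-C8 is lost, and O2 belongs to the carbonyl of a methyl ester.

B: How did it get from there to a barrier?

A: The forecaster reasoned that the methoxy group on C9 would support the carbonyl as it develops, and it expected an easier shift than in the parent compound lacking that group. The forecaster thought that the furyl ring on C6 would change the height only slightly, since it would be conjugated with a double bond on either side of the reaction.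

B: And the geometry?

A: The forecaster pictured both changing bonds as partial and stretched at the saddle point. It expected the methoxy group to push the breaking of the carbon-oxygen bond slightly beyond the forming of the carbon-carbon bond. The forecaster assumed that the energy released would be small, and it concluded that the transition state should be central.

B: Then to the optimised saddle point. What does it look like?

A: The reacting atoms form a ring of six atoms in a chair, with a single imaginary frequency of 536i cm-1. For the new bond the optimised structure has a C4-C3 distance of 2.33 Å at the transition state. The forecast of 2.25 Å for C4-C3 was 0.08 Å too short, which counts as a hit.

B: And the bond to oxygen?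

A: It starts with an O2-C8 distance of 1.43 Å at the reactant end of the path, and the saddle point shows an O2-C8 distance of 1.78 Å at the transition state. On that length, the forecast of 2.05 Å for O2-C8 was 0.27 Å too long.

B: What is the energy convention, before you quote a height?

A: To fix it once: unless something else is named, an energy here is an electronic energy at B3LYP-D3(BJ)/def2-TZVP on geometries from B3LYP-D3(BJ)/def2-SVP in the gas phase, and a barrier is counted from the reactant at its lowest located minimum.

B: How high is the climb across the methods?

A: With the saddle point and the minima on both sides kept as optimised at B3LYP-D3(BJ)/def2-SVP, the barrier in electronic energy above the reactant at its lowest located minimum in the gas phase comes to 20.4 kcal/mol at B3LYP-D3(BJ)/def2-SVP, 24.2 kcal/mol at M06-2X/6-311+G(d,p), 20.9 kcal/mol at PBE0-D3(BJ)/def2-TZVP, 24.6 kcal/mol at ωB97X-D/def2-TZVP and 19.2 kcal/mol at B3LYP-D3(BJ)/def2-TZVP. Against the last of these values, the blind forecast of 22.0 kcal/mol for the barrier in electronic energy above the reactant at its lowest located minimum at B3LYP-D3(BJ)/def2-TZVP//B3LYP-D3(BJ)/def2-SVP in the gas phase was 2.8 kcal/mol too high.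

B: What lies on the far side?

A: The calculation finds a -36.8 kcal/mol reaction energy in electronic energy between the separate, relaxed molecules of the two sides at B3LYP-D3(BJ)/def2-TZVP//B3LYP-D3(BJ)/def2-SVP in the gas phase, and the path has a single stage. At this level, more energy is released than the small amount that the forecaster assumed.

B: How far have the two bonds come at the top? Define your measure.

A: A word on the measure: bond orders are Wiberg bond orders in the IAO basis and charges are IAO charges, at B3LYP-D3(BJ)/def2-SVP. By that measure C4-C3 stands at 32% of its change in bond order at the transition state, and O2-C8 stands at 42% of its change in bond order.

B: And the mean of the two?

A: On average the two forming and breaking bonds stand at 37% of their change in bond order. As to where the saddle point lies along the path, the blind forecast that the transition state would be central does not hold: this is an early transition state.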